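On seeing the two molecules, the forecaster pictured a ring of reacting atoms in which one molecule would hand over both a hydrogen and an amine nitrogen to the double bond of the other. The drawn structures say what has to happen. Partner A is `C[NH:1][CH2:5][OH:6]`, which bears N1, H6, C5 and O6, and partner B is `C[C:3](C)=[CH:8]N`, which bears C3 and C8. In `C[NH:1][CH2:5][OH:6]` the hydroxyl hydrogen H6 sits on O6, and O6 is joined through the methylene carbon C5 to the methylated nitrogen N1. In `C[C:3](C)=[CH:8]N` the carbon C3 carries two methyl groups and is doubly bonded to C8, which carries the amino group. H6-C3 forms and N1-C8 forms, while O6-H6 breaks and C5-N1 breaks. C5 and O6 leave as `C=O`, and the rest ends up as `CNC(N)C(C)C`.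

The forecaster reasoned that C3 would be the nucleophilic end of the double bond and the natural place for H6 to land. It reasoned that positive charge would then build at C8, and that this carbon would pull N1 in. The lone pair on O6 was expected to push C5 and N1 apart as the carbonyl group appears. The forecaster thought that these effects would cooperate, but it expected a real cost from making two bonds and breaking two in one step with a hydrogen passing between heavy atoms. It judged the departing fragment to be a mediocre leaving group, and the barrier guess was set with that cost in mind. The forecaster expected the hydrogen transfer to be the most driving event, so that it would run somewhat before the heavy-atom changes. O6-H6 should therefore be stretched at the saddle point, and C5-N1 should be partly severed there. The forecaster argued that bond orders lost and gained would balance overall, so it guessed a central transition state.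

Now to the optimised saddle point, where the reacting atoms make a ring of six. The hydroxyl bond starts with O6-H6 at 0.98 Å at the reactant end of the path and the saddle point has O6-H6 at 1.44 Å at the transition state. For this bond, the forecast of 1.25 Å for O6-H6 is 0.19 Å shorter than the calculated value. The hydrogen is meanwhile close to its new carbon, as seen in H6-C3 at 1.22 Å. The bond from the methylene carbon to nitrogen is next: the calculation finds C5-N1 at 1.46 Å at the reactant end of the path, and then C5-N1 at 1.52 Å at the transition state. The forecast of 1.95 Å for C5-N1 is 0.43 Å longer than the calculated value. The new bond from nitrogen to carbon shows N1-C8 at 2.15 Å.

How far has each bond come? A word on definitions: by bond order is meant the Wiberg bond order in the IAO basis, by charge the IAO charge, at B3LYP-D3(BJ)/def2-SVP. On the hydrogen side, O6-H6 has made 67% of its change in bond order at the transition state, and H6-C3 has made 63% of its change in bond order. On the heavy-atom side, N1-C8 has made 35% of its change in bond order, and C5-N1 has made 12% of its change in bond order. Over all of them, on average the four forming and breaking bonds stand at 44% of their change in bond order. As to where the saddle point lies between the two ends, the blind forecast that the transition state would be central holds: the saddle point is central.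

What does the climb cost? The convention comes in here: the level is ωB97M-V/def2-TZVP//B3LYP-D3(BJ)/def2-SVP in the gas phase and the energies are given in electronic energy, unless something else is named; a barrier is counted from the separated molecules. Bending the two molecules into their saddle-point shapes takes an electronic distortion energy of partner A of 56.3 kcal/mol at B3LYP-D3(BJ)/def2-SVP in the gas phase and an electronic distortion energy of partner B of 23.1 kcal/mol at B3LYP-D3(BJ)/def2-SVP in the gas phase. Against that stands an electronic interaction energy of -50.3 kcal/mol between the two distorted partners at the transition state at B3LYP-D3(BJ)/def2-SVP in the gas phase. At the geometry level this leaves a 29.0 kcal/mol barrier in electronic energy above the separated molecules at B3LYP-D3(BJ)/def2-SVP in the gas phase. The two sides of the equation are separated by a reaction energy of -1.1 kcal/mol in electronic energy between the separate, relaxed molecules of the two sides at ωB97M-V/def2-TZVP//B3LYP-D3(BJ)/def2-SVP in the gas phase. The single-point energy on the same geometry yields a 37.0 kcal/mol barrier in electronic energy above the separated molecules at ωB97M-V/def2-TZVP//B3LYP-D3(BJ)/def2-SVP in the gas phase. Set against this height, the blind forecast of 34.0 kcal/mol for the barrier in electronic energy above the separated molecules at ωB97M-V/def2-TZVP//B3LYP-D3(BJ)/def2-SVP in the gas phase lies 3.0 kcal/mol under the calculated value.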